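The structures as drawn fix the comparison. Two dienes are set side by side, each built on a ring of five carbons: `CO[C:3]1=[CH:8][CH:7]=[CH:4]C1` carries a methoxy group on C3, and `C[C:3]1=[CH:8][CH:7]=[CH:4]C1` carries a methyl group on that same atom. Both meet `[CH2:2]=[C:6](Cl)C=O`, whose C6 bears a chlorine and a formyl group and whose C2 is a methylene end. C3-C2 and C4-C6 form in the same step, C3-C8, C7-C4 and C2-C6 each drop to a single bond, and C8-C7 rises to a double bond. The varied group therefore sits directly on an atom that gains a bond, and C4 at the other terminus bears hydrogen alone.

From these structures the forecaster reasoned that methoxy would be a much stronger pi donor than methyl. The forecaster expected this to raise the diene's occupied frontier level and shrink the gap to the dienophile's empty level. The forecaster reasoned that a donor on C3 would also enlarge the frontier lobe on the far terminus C4. That lobe would prefer the methylene carbon over C6. The forecaster concluded that this mismatch would blunt the benefit of the stronger donor but would not erase it. The methoxy member was expected to have the lower barrier, by a margin kept in check by that mismatch.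

Barriers are counted from the separated molecules; unless something else is named they are given in electronic energy, in the gas phase, at ωB97M-V/def2-TZVP//B3LYP-D3(BJ)/def2-SVP. On the direction of the effect, the blind forecast that the methoxy member would have the lower barrier does not hold: the barrier in electronic energy above the separated molecules at ωB97M-V/def2-TZVP//B3LYP-D3(BJ)/def2-SVP in the gas phase for the methoxy member, 12.1 kcal/mol, is higher than that for the methyl member, 10.3 kcal/mol. Between the two members, the barrier in electronic energy above the separated molecules at ωB97M-V/def2-TZVP//B3LYP-D3(BJ)/def2-SVP in the gas phase of the methoxy member lies 1.8 kcal/mol above that of the methyl member. The blind forecast of 2.0 kcal/mol for the gap by which the methoxy member would lie below the other, both barriers taken in electronic energy above the separated molecules at ωB97M-V/def2-TZVP//B3LYP-D3(BJ)/def2-SVP in the gas phase, came out 3.8 kcal/mol too large.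

Now the two transition states, where the reacting atoms form a ring of six atoms, exo and with the formyl group s-cis to the reacting C2-C6 double bond in each member. The charges are IAO charges and the bond orders are of Wiberg's kind, in the IAO basis, at B3LYP-D3(BJ)/def2-SVP. The varied group stands on C3. The bond to ask about next is C3-C2, which closes on that atom, and its partner C4-C6 comes with it. At the transition state of the methoxy member, C4-C6 is less advanced than C3-C2, and at the transition state of the methyl member, C4-C6 is less advanced than C3-C2. The two members are about the same in the mean share of their change in bond order that the two forming bonds have made, the charge on C4 and the charge on C6, all at the transition state. Along the path, the transition state is early in both members.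

The charges come next, beginning with the atom that bears the group: the charge on C3 at the transition state of the methoxy member, 0.23 e, is more positive than that at the transition state of the methyl member, 0.06 e. The methylene end carries a charge of -0.27 e on C2 at the transition state of the methoxy member, beside a charge of -0.25 e on C2 at the transition state of the methyl member. As for how evenly the bonds change, the synchronicity at the transition state of the methyl member, 0.58, is smaller than that at the transition state of the methoxy member, 0.66. At the end of the step, the reaction energy in electronic energy between the separate, relaxed molecules of the two sides at ωB97M-V/def2-TZVP//B3LYP-D3(BJ)/def2-SVP in the gas phase for the methoxy member, -28.6 kcal/mol, is higher than that for the methyl member, -31.7 kcal/mol. Returning to the barrier, the barrier in electronic energy above the separated molecules at B3LYP-D3(BJ)/def2-SVP in the gas phase for the methoxy member, 5.8 kcal/mol, is higher than that for the methyl member, 3.8 kcal/mol.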